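What changes between the labelled atoms in this step, and what margin does its barrier call for on a further step of the same class?

The reaction as drawn is `N=[C:3]=[N:1]/[CH:8]=[CH:6]\N>>[H]/N=[C:3]1\[N:1]=[CH:8][CH:6]1N`: an amino group sits on C6, an imino group sits on C3, and C8 and C6 each carry one hydrogen. What changes in this step is this: a carbon-carbon bond forms, a carbon-nitrogen single bond becomes a double bond, a carbon-carbon double bond becomes a single bond and a carbon-nitrogen double bond becomes a single bond; the class of this step holds steps that start from one molecule, taken from a public data set and computed anew, that share one pattern of such changes with it. The class takes in which changing bonds share an atom and leaves out all else in a structure; in size the members go up to 10 non-hydrogen atoms.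

The reactant is an open chain, a carbodiimide in which C3 is doubly bonded to N1 and to the nitrogen of the imino group, and N1 is singly bonded to C8. C8 and C6 share a carbon-carbon double bond, drawn cis, with N1 and the amino group on the same side of it. C6-C3 forms and joins the two ends of the chain. C8-C6 drops to a single bond. C8-N1 rises to a double bond. N1-C3 drops to a single bond. The product holds a new four-membered ring of C3, N1, C8 and C6, in which C6 now bears the amino group and one hydrogen, C8 bears one hydrogen, N1 bears nothing beyond its two ring bonds, and C3 bears the imino group outside the ring.

In this class one molecule passes through the saddle point; its barriers here are measured from the minimum at the reactant end of the path, at B3LYP-D3(BJ)/def2-SVP, gas phase, on that level's own geometries and harmonic frequencies. Zero-point energy is what a molecule's vibrations keep at absolute zero; a barrier takes in its change from starting point to saddle point. The electronic barrier of this step, 60.2 kcal/mol, becomes 59.3 kcal/mol with zero-point energy: the correction amounts to -0.9 kcal/mol. Four in five of 190 counted steps of the class show a correction from -1.7 kcal/mol to -0.4 kcal/mol, median -0.9 kcal/mol; this step's correction lies inside that range. The rule to carry over: electronic barrier less 0.9 kcal/mol gives the barrier with zero-point energy, within 0.8 kcal/mol for at least four in five counted steps. Checked on this step itself: 59.3 kcal/mol from the rule, 59.3 kcal/mol from the calculation, a distance of 0.0 kcal/mol, inside the margin.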